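A: We begin at the reactant end of the path, with the reaction as drawn: `CCOC(=O)C/[C:1]([CH2:3]C(=O)OCC)=[O+:2]/[O-:6]>>CCOC(=O)C/[C:1](=[CH:3]\C(=O)OCC)[O:2][OH:6]`.

B: What is joined to what on the left?

A: C1 has a double bond to O2, which bears the formal positive charge and is joined to O6, which bears the formal negative charge. C1 also carries two arms, each a methylene carbon with an ethyl ester group on it, and they are drawn alike. One of those methylene carbons is C3, and H3 is one of its two hydrogens.

B: And on the right?

A: O6 carries the former H3, and the formal charges are gone. C3 keeps its ester group and its other hydrogen, and it is doubly bonded to C1. C1 holds O2 by a single bond, and O2 stands between C1 and O6 on both sides. The second arm on C1 is drawn the same on both sides.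

B: With two arms alike, which hydrogen is the one that moves?

A: H3, on C3. The atom that receives it is O6.

B: So H3 has to travel along the chain C3, C1, O2, O6. Then name the step.

A: The step drawn here, read from left to right, is a 1,4-shift of a hydrogen from the syn alkyl group of a carbonyl oxide to its end oxygen.

B: Which bonds change?

A: H3-O6 forms and H3-C3 breaks. C3-C1 rises to a double bond, and C1-O2 drops to a single bond.

B: What terms do we use for energies and bond orders?

A: The level is B3LYP-D3(BJ)/def2-SVP in the gas phase and the energies are given in electronic energy, unless something else is named; a barrier is counted from the minimum at the reactant end of the path. Bond orders are Wiberg bond orders in the IAO basis and charges are IAO charges.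

B: How high is the barrier for carrying H3 from C3 to O6?

A: The climb comes out as an 11.2 kcal/mol barrier in electronic energy above the minimum at the reactant end of the path at B3LYP-D3(BJ)/def2-SVP in the gas phase. Beside it stands an 11.9 kcal/mol barrier in electronic energy above the minimum at the reactant end of the path at ωB97M-V/def2-TZVP//B3LYP-D3(BJ)/def2-SVP in the gas phase.

B: Where does the transition state lie?

A: The transition state comes at 34% of the stretch of the path in which the bonds change, and judged by how far the bond changes have come, the transition state is early. The path runs in one stage.

B: How do H3-C3 and H3-O6 stand on the product side of the transition state?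

A: Take H3 and its neighbours C3 and O6: at 51% of the stretch of the path in which the bonds change the electronic energy at B3LYP-D3(BJ)/def2-SVP in the gas phase is 3.1 kcal/mol above the minimum at the reactant end of the path, with H3-O6 at 1.11 Å (bond order 0.62), H3-C3 at 1.55 Å (0.23).

B: What do the same two bonds show further on?

A: At 96% of that stretch the energy is -12.7 kcal/mol, with H3-O6 at 0.99 Å (bond order 0.80), H3-C3 at 2.00 Å (0.05). The point at 96% of that stretch is not the path's end: its energy stands 9.7 kcal/mol above the minimum at the product end of the path. The step has a reaction energy of -22.4 kcal/mol in electronic energy between the minima at the two ends of the path at B3LYP-D3(BJ)/def2-SVP in the gas phase.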